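`C/[N:1]=[CH:7]\C.[H]/[N:8]=[CH:3]/N`

Methyl groups sit on N1 and on C7 of the imine `C/[N:1]=[CH:7]\C`, and C7 also carries a hydrogen. In the amidine `[H]/[N:8]=[CH:3]/N`, C3 carries an amino group and a hydrogen, and N8 carries a hydrogen. This step joins the two molecules into `C[N:1]1[C@H:7](C)[NH:8][C@@H:3]1N`. The steps of its class are taken from two public data sets and computed anew: those in which the same pattern of bonds between the same elements forms, breaks and changes in order. Each reactant brings one carbon-nitrogen double bond to the step: C7-N1 in the imine and C3-N8 in the amidine. The amino nitrogen on C3 stands next to a reacting atom and takes no part in the bond changes as drawn, and the same goes for the two methyl carbons. Two bonds form, each between a carbon of one molecule and a nitrogen of the other. C7-N8 links the imine carbon to the doubly bonded nitrogen of the amidine, and N1-C3 links the imine nitrogen to the amidine carbon that bears the amino group. C7-N1 drops to a single bond, and C3-N8 drops to a single bond. No bond breaks as drawn, and every hydrogen stays on the atom that carried it in the reactants. At the saddle point the reacting atoms form a ring of four atoms. The product contains a new four-membered ring in which N1 and N8 alternate with C7 and C3. N1 now has three single bonds, to its methyl group, C7 and C3, and N8 has three single bonds, to its hydrogen, C7 and C3. C7 and C3 each have four single bonds and are drawn as stereocentres. Both barriers are electronic energies in the gas phase, counted from the separated molecules, on geometries from B3LYP-D3(BJ)/def2-SVP. This step's barrier reads 51.1 kcal/mol at M06-2X/def2-TZVP and 50.5 kcal/mol at ωB97M-V/def2-TZVP, a move by -0.6 kcal/mol. Among the 31 steps of its class computed alike the median move is -1.2 kcal/mol; between -1.6 kcal/mol and -0.9 kcal/mol lie eight of ten: this step lies over the upper end of that span. For a next step of this class computed alike: add the class's median to the barrier at M06-2X/def2-TZVP and allow for 0.4 kcal/mol: in eight of ten or more of these steps the sum lay that near the barrier at ωB97M-V/def2-TZVP. On this step itself 51.1 kcal/mol with the median added gives 49.9 kcal/mol, 0.6 kcal/mol from the 50.5 kcal/mol at ωB97M-V/def2-TZVP: outside that allowance; without the median added the miss is 0.6 kcal/mol; this step is itself among the 31 steps counted.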